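`CC(C)C[C@@H:1]1[CH:8]=[CH:3][O:6]1`

The reactant is a four-membered ring of O6, C1, C8 and C3. C1 sits next to the ring oxygen, bears one hydrogen and an isobutyl group, and is the stereocentre of the molecule. C8 and C3 each bear one hydrogen and are joined by the ring's double bond, and C3 is also attached to O6. The isobutyl group is the only substituent on the ring. The step as drawn is `CC(C)C[C@@H:1]1[CH:8]=[CH:3][O:6]1>>CC(C)C/[CH:1]=[CH:8]/[CH:3]=[O:6]`.

As drawn, from left to right, this step is a four-electron ring opening of a 2H-oxete.

Reading the two sides against each other, O6-C1 breaks and the ring is gone. C3-C8 drops to a single bond. O6-C3 rises to a double bond, which leaves C3 as the carbon of an aldehyde group. C8-C1 rises to a double bond, and the isobutyl group remains on C1, which is no longer a stereocentre. The saddle point of this step and the minima on both sides were optimised at B3LYP-D3(BJ)/def2-SVP, and every other level here is a single point on those geometries.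

How high is the barrier for this step? How far does that number differ from level to level? And how much energy separates the two sides at each level? The level is B3LYP-D3(BJ)/def2-SVP in the gas phase and the energies are given in electronic energy, unless something else is named; a barrier is counted from the reactant at its lowest located minimum.

Three single-point levels come into question, and the shifts come ahead of the barriers. For the first of them, going from B3LYP-D3(BJ)/def2-SVP to B3LYP/6-31G(d)//B3LYP-D3(BJ)/def2-SVP, in electronic energy in the gas phase, moves the barrier, counted from the reactant at its lowest located minimum, by 0.9 kcal/mol, which counts as about the same. For the second, going from B3LYP-D3(BJ)/def2-SVP to PBE0-D3(BJ)/def2-SVP//B3LYP-D3(BJ)/def2-SVP, in electronic energy in the gas phase, raises the barrier, counted from the reactant at its lowest located minimum, by 3.2 kcal/mol. The third level has the functional of the second and another basis set. In that case, going from B3LYP-D3(BJ)/def2-SVP to PBE0-D3(BJ)/def2-TZVP//B3LYP-D3(BJ)/def2-SVP, in electronic energy in the gas phase, raises the barrier, counted from the reactant at its lowest located minimum, by 1.1 kcal/mol.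

Now the barriers themselves, beginning at the level of the geometries, where the step has a barrier in electronic energy above the reactant at its lowest located minimum at B3LYP-D3(BJ)/def2-SVP in the gas phase that comes to 22.8 kcal/mol. The first single point gives a barrier in electronic energy above the reactant at its lowest located minimum at B3LYP/6-31G(d)//B3LYP-D3(BJ)/def2-SVP in the gas phase that comes to 21.9 kcal/mol. The second brings a barrier in electronic energy above the reactant at its lowest located minimum at PBE0-D3(BJ)/def2-SVP//B3LYP-D3(BJ)/def2-SVP in the gas phase that comes to 26.0 kcal/mol. The third brings a barrier in electronic energy above the reactant at its lowest located minimum at PBE0-D3(BJ)/def2-TZVP//B3LYP-D3(BJ)/def2-SVP in the gas phase that comes to 23.9 kcal/mol.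

The other quantity is the energy between the four-membered ring and the open-chain aldehyde, taken in the same order of levels. The level of the geometries gives a reaction energy of -29.4 kcal/mol in electronic energy between the separate, relaxed molecules of the two sides at B3LYP-D3(BJ)/def2-SVP in the gas phase. The first single point gives a reaction energy of -30.2 kcal/mol in electronic energy between the separate, relaxed molecules of the two sides at B3LYP/6-31G(d)//B3LYP-D3(BJ)/def2-SVP in the gas phase. The second brings a reaction energy of -24.9 kcal/mol in electronic energy between the separate, relaxed molecules of the two sides at PBE0-D3(BJ)/def2-SVP//B3LYP-D3(BJ)/def2-SVP in the gas phase. The third brings a reaction energy of -26.3 kcal/mol in electronic energy between the separate, relaxed molecules of the two sides at PBE0-D3(BJ)/def2-TZVP//B3LYP-D3(BJ)/def2-SVP in the gas phase.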